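Which bonds change in the step `c1cccc(c1[CH:1]=[O:8])OCc1nnn(Cc2ccccc2C)c1.CN1[C:3]SC(C)=C1C.CO>>O(Cc1nnn(c1)Cc1ccccc1C)c1ccccc1[C@@H:1]([O-:8])[c:3]1sc(c(C)[n+]1C)C.CO`, what does its transition state look like, and how high is its barrier?

C1-C3 forms, between the aldehyde carbon C1 of the substrate and the carbene carbon C3 of the trimethylthiazolylidene. C1-O8 becomes a single bond: it is drawn as a double bond in the reactant, and in the product O8 carries a negative charge. What happens here is an addition of an N-heterocyclic carbene to an aldehyde, with methanol beside the oxygen.

C1 bears a hydrogen and a benzene ring. The neighbouring position of that ring holds an ether oxygen, and a methylene group links this oxygen to the triazole ring. C3 stands between the sulfur and the methylated nitrogen of its ring, and in the reactant it carries no further substituent. The two other carbons of that ring each bear a methyl group. In the product the ring nitrogen carries a positive charge. Methanol is drawn unchanged on both sides.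

Two questions arise from these structures. How long is C1-C3 at the saddle point, and how far has C1-O8 moved from a double bond there? For the answer, the Wiberg bond orders come from GFN2-xTB. The saddle point shows a C1-C3 length of 2.05 Å at the saddle point and C1-C3 with a bond order of 0.37. The carbon-oxygen bond appears as C1-O8 with a bond order of 1.56. For comparison, the computed structure shows C1-C3 at 1.53 Å at the end of the path.

What is the barrier, and where does the step come out in energy? The neural network potential OrbMol v2 provided energies and coordinates. The potential approximates ωB97M-V/def2-TZVPD. A small network taught on like steps at the potential's target DFT level adjusted the electronic energies and left the geometries unchanged. On the energy side, the scale is gas-phase electronic energy, from the minimum on the reactant side; at the start of the path the molecules form one complex. This step has a barrier of 10.1 kcal/mol. Next comes an energy change of -1.4 kcal/mol from start to end of the path, where the products remain together as one complex. Only one starting arrangement and conformer of the partners was followed. The drawing leaves out a hydrogen bond from a hydroxyl hydrogen of the methanol to O8, present at all three points.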